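What did the forecaster think first, seeing only the two drawn structures? The forecaster reasoned that a three-atom dipole would add across an alkene and close a ring in a single event. You can follow the drawing yourself. Partner A is `[CH2-:8][N+:1]#[C:7]CC`, which bears N1, C7 and C8, and partner B is `[CH2:9]=[CH:6]SCC`, which bears C6 and C9. In the first molecule a negatively charged methylene carbon, C8, is bonded to a positively charged nitrogen, N1, and N1 is triply bonded to C7, which carries an ethyl group. In the second molecule C6 bears the ethylthio group and C9 is the unsubstituted end of the double bond. The product is a five-membered ring with a carbon-nitrogen double bond: `CCS[C@@H:6]1[CH2:8][N:1]=[C:7](CC)[CH2:9]1`. Two new bonds are needed for it, C7-C9 and C8-C6.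

How high did the forecaster expect the climb to be? The forecaster thought that the dipole would be a nucleophilic, reactive one, best suited to alkenes short of electrons. It reasoned that the sulfur lone pair should push electron density toward C9, so that the pairing would be a mismatch. The forecaster concluded that this should push the barrier up, yet that the reactivity of the dipole would keep it from becoming prohibitive. On top of the electronic part, it expected a penalty for locking two molecules into one cyclic arrangement.

What about the two new bonds? The forecaster expected them to form unequally. It reasoned that C7 would have carbene-like character and that its contact with the open alkene terminus C9 should be the easier one, so that this distance should already be short at the saddle point. The forecaster pictured C8-C6 as the slower contact, since C6 carries the sulfur group and would acquire the needed positive character only as the other bond forms. That distance, it thought, should still be long. Finally, the forecaster argued that a reaction building two sigma bonds in a ring would release much free energy, so that the saddle point should come early, with both molecules still largely intact.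

Now to the calculation, geometry before energy. The optimised saddle point has C7-C9 at 2.38 Å at the transition state. On that distance, the forecast of 2.15 Å for C7-C9 is 0.23 Å shorter than the calculated value. The other contact is found with C8-C6 at 2.60 Å. The forecast of 2.65 Å for C8-C6 is 0.05 Å longer than the calculated value and counts as a hit. For reference, the finished ring has C7-C9 at 1.52 Å at the product end of the path and C8-C6 at 1.55 Å.

How far have the bonds come? A word on definitions: the charges are IAO charges and the bond orders are of Wiberg's kind, in the IAO basis, at B3LYP-D3(BJ)/def2-SVP. By that yardstick, the bond order of C7-C9 at the transition state, 0.25, and that of C8-C6, 0.20, are about the same. The alkene bond keeps a C9-C6 bond order of 1.70 at the transition state, and the dipole shows a C8-N1 bond order of 1.47. You can also ask where the electrons go: partner A has given up 0.15 e of charge at the transition state. For the ring closure as a whole, the two forming bonds have made 22% of their change in bond order on average at the transition state. As to the place of the saddle point on the path, the blind forecast that the transition state would be early holds: this is an early transition state.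

That leaves the energies, and you need the convention for them: energies are given in free energy (low modes after Grimme, 1 M) at ωB97M-V/def2-TZVP//B3LYP-D3(BJ)/def2-SVP in the gas phase, unless something else is named, and a barrier is counted from the complex of the two partners. The ring closure comes with a reaction energy in free energy (low modes after Grimme, 1 M) between the minima at the two ends of the path at ωB97M-V/def2-TZVP//B3LYP-D3(BJ)/def2-SVP in the gas phase that comes to -65.4 kcal/mol. And how high is the climb? The computed path has a 10.7 kcal/mol barrier in free energy (low modes after Grimme, 1 M) above the complex of the two partners at ωB97M-V/def2-TZVP//B3LYP-D3(BJ)/def2-SVP in the gas phase. Set against this number, the blind forecast of 18.0 kcal/mol for the barrier in free energy (low modes after Grimme, 1 M) above the complex of the two partners at ωB97M-V/def2-TZVP//B3LYP-D3(BJ)/def2-SVP in the gas phase lies 7.3 kcal/mol over the calculated value.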